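In `C[CH2:6][OH:5].c1coc([C:9](C2CC2)=[O:7])n1>>C[CH:6]=[O:5].c1coc([C@@H:9](C2CC2)[OH:7])n1`, C6 carries a methyl group, O5 and H6, and O5 carries H5. C9 carries O7 and two rings. One of those rings is a three-membered carbon ring; the other is a five-membered ring with one oxygen and one nitrogen.

The step drawn here, read from left to right, is an uncatalysed transfer of two hydrogens from an alcohol to a carbonyl group.

Which bonds have to change? H6-C6 breaks, O5-H5 breaks, H6-C9 forms and H5-O7 forms. C6-O5 rises to a double bond, and C9-O7 drops to a single bond.

Where do the structures come from? The saddle point and the minima on both sides were optimised at B3LYP-D3(BJ)/def2-SVP, and every other level named below is a single point on those geometries.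

How high is the barrier at the geometry's own level? The setting, unless another is named: electronic energy, B3LYP-D3(BJ)/def2-SVP, the gas phase, with a barrier measured from the separated molecules. The calculation finds a barrier of 23.2 kcal/mol in electronic energy above the separated molecules at B3LYP-D3(BJ)/def2-SVP in the gas phase. Between the two sides of the drawing stands a 5.6 kcal/mol reaction energy in electronic energy between the separate, relaxed molecules of the two sides at B3LYP-D3(BJ)/def2-SVP in the gas phase.

What does B3LYP-D3(BJ)/6-31G(d) give on those geometries? This single point yields a barrier of 27.1 kcal/mol in electronic energy above the separated molecules at B3LYP-D3(BJ)/6-31G(d)//B3LYP-D3(BJ)/def2-SVP in the gas phase. For the two sides of the drawing, it returns a 7.2 kcal/mol reaction energy in electronic energy between the separate, relaxed molecules of the two sides at B3LYP-D3(BJ)/6-31G(d)//B3LYP-D3(BJ)/def2-SVP in the gas phase. With B3LYP-D3(BJ)/def2-SVP as the reference, B3LYP-D3(BJ)/6-31G(d)//B3LYP-D3(BJ)/def2-SVP gives a barrier, counted from the separated molecules, that is 3.9 kcal/mol higher, in electronic energy in the gas phase.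

Which numbers belong to ωB97X-D/def2-SVP? The barrier here is a barrier of 26.2 kcal/mol in electronic energy above the separated molecules at ωB97X-D/def2-SVP//B3LYP-D3(BJ)/def2-SVP in the gas phase. The two sides are separated by a 4.2 kcal/mol reaction energy in electronic energy between the separate, relaxed molecules of the two sides at ωB97X-D/def2-SVP//B3LYP-D3(BJ)/def2-SVP in the gas phase. With B3LYP-D3(BJ)/def2-SVP as the reference, ωB97X-D/def2-SVP//B3LYP-D3(BJ)/def2-SVP gives a barrier, counted from the separated molecules, that is 3.0 kcal/mol higher, in electronic energy in the gas phase.

And ωB97X-D/6-311+G(d,p)? Its single point comes to a barrier of 30.5 kcal/mol in electronic energy above the separated molecules at ωB97X-D/6-311+G(d,p)//B3LYP-D3(BJ)/def2-SVP in the gas phase. The two sides then stand at a 4.2 kcal/mol reaction energy in electronic energy between the separate, relaxed molecules of the two sides at ωB97X-D/6-311+G(d,p)//B3LYP-D3(BJ)/def2-SVP in the gas phase. With B3LYP-D3(BJ)/def2-SVP as the reference, ωB97X-D/6-311+G(d,p)//B3LYP-D3(BJ)/def2-SVP gives a barrier, counted from the separated molecules, that is 7.3 kcal/mol higher, in electronic energy in the gas phase.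

What remains is M06-2X/6-31G(d), and then M06-2X/def2-TZVP. The former yields a barrier of 29.7 kcal/mol in electronic energy above the separated molecules at M06-2X/6-31G(d)//B3LYP-D3(BJ)/def2-SVP in the gas phase. Its figure for the two sides is a 5.7 kcal/mol reaction energy in electronic energy between the separate, relaxed molecules of the two sides at M06-2X/6-31G(d)//B3LYP-D3(BJ)/def2-SVP in the gas phase. With B3LYP-D3(BJ)/def2-SVP as the reference, M06-2X/6-31G(d)//B3LYP-D3(BJ)/def2-SVP gives a barrier, counted from the separated molecules, that is 6.5 kcal/mol higher, in electronic energy in the gas phase.

The last single point returns a barrier of 30.4 kcal/mol in electronic energy above the separated molecules at M06-2X/def2-TZVP//B3LYP-D3(BJ)/def2-SVP in the gas phase. For the two sides of the drawing, it comes to a 4.2 kcal/mol reaction energy in electronic energy between the separate, relaxed molecules of the two sides at M06-2X/def2-TZVP//B3LYP-D3(BJ)/def2-SVP in the gas phase. With B3LYP-D3(BJ)/def2-SVP as the reference, M06-2X/def2-TZVP//B3LYP-D3(BJ)/def2-SVP gives a barrier, counted from the separated molecules, that is 7.2 kcal/mol higher, in electronic energy in the gas phase.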